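`O[CH3:1].C/[N:5]=[N:9]/[NH2:7]`

Six atoms carry every change in this step, and at the saddle point they close into a ring: C1, H1, H7, N7, N9 and N5. The starting molecules are `O[CH3:1]` and `C/[N:5]=[N:9]/[NH2:7]`. Reading the drawn structures, C1 gives up H1 as C1-H1 breaks, and N7 gives up H7 as N7-H7 breaks. The two hydrogens join, H1-H7 forms, and they leave as `[H][H]`. The carbon thus freed is taken up by the nitrogen that bears the methyl group: C1-N5 forms. Within the chain of three nitrogens, N9-N5 drops to a single bond and N7-N9 rises to a double bond. What remains is `[H]/[N:7]=[N:9]/[N:5](C)[CH2:1]O`.

So much can be read from the drawings. What they leave open is the height of the saddle point, and a height means nothing until its terms are fixed. Which level, which medium, which kind of energy, counted from where? A convention comes first: what follows is electronic energy at B3LYP-D3(BJ)/def2-SVP in the gas phase wherever nothing else is named, with each barrier counted from the separated molecules.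

How high, then, is the barrier at the level that found the geometries? The calculation gives an 86.1 kcal/mol barrier in electronic energy above the separated molecules at B3LYP-D3(BJ)/def2-SVP in the gas phase. And where do the products lie? The same structures yield a reaction energy in electronic energy between the separate, relaxed molecules of the two sides at B3LYP-D3(BJ)/def2-SVP in the gas phase that comes to 5.7 kcal/mol.

A sceptic asks next what is left of such a number once the level is exchanged and the structures are kept. Take the nearest name to begin with. The single points bring a 90.9 kcal/mol barrier in electronic energy above the separated molecules at B3LYP/def2-SVP//B3LYP-D3(BJ)/def2-SVP in the gas phase. As for the difference, in electronic energy in the gas phase, the change from B3LYP-D3(BJ)/def2-SVP to B3LYP/def2-SVP//B3LYP-D3(BJ)/def2-SVP raises the barrier, counted from the separated molecules, by 4.8 kcal/mol. For the two sides of the step they bring a reaction energy in electronic energy between the separate, relaxed molecules of the two sides at B3LYP/def2-SVP//B3LYP-D3(BJ)/def2-SVP in the gas phase that comes to 8.9 kcal/mol.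

What does the remaining level say of this saddle point? Here one finds a 99.8 kcal/mol barrier in electronic energy above the separated molecules at M06-2X/def2-TZVP//B3LYP-D3(BJ)/def2-SVP in the gas phase, and for the products a reaction energy in electronic energy between the separate, relaxed molecules of the two sides at M06-2X/def2-TZVP//B3LYP-D3(BJ)/def2-SVP in the gas phase that comes to 8.6 kcal/mol. Set against the geometry's own level, in electronic energy in the gas phase, the change from B3LYP-D3(BJ)/def2-SVP to M06-2X/def2-TZVP//B3LYP-D3(BJ)/def2-SVP raises the barrier, counted from the separated molecules, by 13.7 kcal/mol.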